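The case begins at the reactant end of the path, with two separate molecules whose bonds are as drawn. One partner, `C[N+:3](=[CH2:1])[CH2-:7]`, has a central nitrogen, N3, that carries a methyl group and a formal positive charge. N3 is joined by a drawn double bond to the methylene carbon C1 and by a drawn single bond to C7, a methylene end with a formal negative charge. The other partner, `c1ccc([C:8]#[CH:5])nc1`, is a terminal alkyne: C5 carries the hydrogen, C8 carries a pyridine ring, bonded at the ring carbon next to the ring nitrogen, and a triple bond joins C5 and C8.

The step as drawn is `C[N+:3](=[CH2:1])[CH2-:7].c1ccc([C:8]#[CH:5])nc1>>C[N:3]1[CH2:1][CH:5]=[C:8](c2ccccn2)[CH2:7]1`.

As drawn, from left to right, this step is a 1,3-dipolar cycloaddition of an azomethine ylide to an alkyne.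

Setting the two sides against each other, two bonds form: C1-C5 joins the methylene carbon C1 to the alkyne carbon that bears the hydrogen, and C7-C8 joins the methylene end C7 to the alkyne carbon that bears the pyridine ring. C1-N3 drops to a single bond, and C5 and C8, triple-bonded on the left, are double-bonded on the right. The product, `C[N:3]1[CH2:1][CH:5]=[C:8](c2ccccn2)[CH2:7]1`, is a five-membered ring of N3, C1, C5, C8 and C7, with the pyridine ring on C8 and the methyl group on N3. Three matters stay open from the drawing alone: where the transition state lies, how high it stands, and in which order the two new bonds change.

What follows is electronic energy at B3LYP-D3(BJ)/def2-SVP in the gas phase wherever nothing else is named, with each barrier counted from the complex of the two partners. The bond orders are of Wiberg's kind, in the IAO basis.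

Where does the transition state lie? The transition state lies at 17% of the stretch of the path in which the bonds change. Take the atom pairs C1 and C5, and C7 and C8: at 17% of the stretch of the path in which the bonds change the electronic energy at B3LYP-D3(BJ)/def2-SVP in the gas phase is 1.7 kcal/mol above the complex of the two partners, with C1-C5 at 2.43 Å (bond order 0.23), C7-C8 at 2.69 Å (0.13). How high is the barrier? The calculation gives a 1.7 kcal/mol barrier in electronic energy above the complex of the two partners at B3LYP-D3(BJ)/def2-SVP in the gas phase. Beside it stands a 3.0 kcal/mol barrier in electronic energy above the complex of the two partners at ωB97M-V/def2-TZVP//B3LYP-D3(BJ)/def2-SVP in the gas phase. How far have the two forming bonds come at the transition state? The two forming bonds have made 14% of their change in bond order at the transition state, on average: by that measure (under 40% early, over 60% late) it is early; where it lies on the way, in per cent of the stretch, is another measure.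

Do the two new bonds change together or one after the other? Along the path C7-C8 lags behind C1-C5. C1-C5 is half changed at 39% of the stretch of the path in which the bonds change, and C7-C8 is half changed at 59% of that stretch. The path has a single stage.

Turn then to C1 and C5, and to C7 and C8: at 76% of the stretch of the path in which the bonds change the electronic energy at B3LYP-D3(BJ)/def2-SVP in the gas phase is 38.6 kcal/mol below the complex of the two partners, with C1-C5 at 1.60 Å (bond order 0.94), C7-C8 at 1.98 Å (0.71). At 76% of that stretch the path is not yet at its end: the energy there lies 42.9 kcal/mol above the minimum at the product end of the path. The step has a reaction energy in electronic energy between the minima at the two ends of the path at B3LYP-D3(BJ)/def2-SVP in the gas phase that comes to -81.5 kcal/mol.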